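`O=[S@@:3]1[CH2:4][C:1](Br)=[CH:2][CH2:5][O:7]1`

Two bonds have to break here, C4-S3 and C5-O7, and both lie in the same ring. The step as drawn is `O=[S@@:3]1[CH2:4][C:1](Br)=[CH:2][CH2:5][O:7]1>>O=[S:3]=[O:7].Br[C:1](=[CH2:4])[CH:2]=[CH2:5]`. The reactant, `O=[S@@:3]1[CH2:4][C:1](Br)=[CH:2][CH2:5][O:7]1`, is a six-membered ring that runs S3, C4, C1, C2, C5, O7 and back to S3. C1 carries the bromine and is joined to C2 by the one carbon-carbon double bond of the ring; C4 and C5 are methylene carbons, C4 bound to S3 and C5 bound to O7. S3 also carries a second oxygen outside the ring, and it is drawn as a stereocentre. On the right of the arrow, S3 and O7 stand in `O=[S:3]=[O:7]`, and the four carbons form the open chain of `[CH2:5]=[CH:2][C:1](=[CH2:4])Br`, with the bromine still on C1. Beside the two bonds that break, the drawing asks for other changes in the same step: C4-C1 rises to a double bond, C2-C5 rises to a double bond, O7-S3 rises to a double bond, and C1-C2 drops to a single bond.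

As drawn, from left to right, this step is a retro-hetero-Diels-Alder loss of sulfur dioxide from a sultine to a diene.

What the drawing leaves open is what this reorganisation costs in energy and where on the path the transition state comes. Throughout, energies are given in electronic energy at B3LYP-D3(BJ)/def2-SVP in the gas phase, unless something else is named, and a barrier is counted from the minimum at the reactant end of the path. For the changing bonds, the bond orders are of Wiberg's kind, in the IAO basis.

The atoms to look at along the way are S3, C4, C5 and O7, at the two ends of the bonds that are lost. 2% into the stretch of the path in which the bonds change, the electronic energy at B3LYP-D3(BJ)/def2-SVP in the gas phase stands at 4.7 kcal/mol above the minimum at the reactant end of the path; C4-S3 is 1.92 Å long (bond order 0.78), C5-O7 is 1.45 Å long (0.91).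

How high is the barrier to this step? The calculation finds a 21.6 kcal/mol barrier in electronic energy above the minimum at the reactant end of the path at B3LYP-D3(BJ)/def2-SVP in the gas phase. Beside it stands a 26.5 kcal/mol barrier in electronic energy above the minimum at the reactant end of the path at ωB97M-V/def2-TZVP//B3LYP-D3(BJ)/def2-SVP in the gas phase.

Where does the transition state lie? The transition state lies at 48% of the stretch of the path in which the bonds change. How far have the two breaking bonds changed at that point? The two breaking bonds have made 56% of their change in bond order at the transition state, on average: by that measure (under 40% early, over 60% late) it is central; where it lies on the way, in per cent of the stretch, is another measure. The path runs in one stage.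

The bonds to look at are C4-S3 and C5-O7. 49% into the stretch of the path in which the bonds change, the electronic energy at B3LYP-D3(BJ)/def2-SVP in the gas phase stands at 21.5 kcal/mol above the minimum at the reactant end of the path; C4-S3 is 2.31 Å long (bond order 0.40), C5-O7 is 2.00 Å long (0.37).

At 49% of that stretch the path is not yet at its end: the energy there lies 11.7 kcal/mol above the minimum at the product end of the path. The calculation has for the whole step a 9.8 kcal/mol reaction energy in electronic energy between the minima at the two ends of the path at B3LYP-D3(BJ)/def2-SVP in the gas phase.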